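In `[H]/[N:9]=[CH:1]/[CH:7]1C(C)(N)N[C:2]1=O>>CC1(N)N[C:2](=O)[NH:9][CH:1]=[CH:7]1`, the bond to be made is N9-C2 and the bond to be broken is C2-C7. What is called its class here: steps of two public data sets, computed anew, whose bonds form, break and change in order between the same elements and in the same pattern as this one's.

The reactant is a four-membered ring amide carrying an imine side chain. Its ring holds the carbonyl carbon C2, the neighbouring carbon C7, an unlabelled carbon that bears a methyl group and an amino group, and a ring nitrogen that bears one hydrogen and is bonded to C2. C2 carries the carbonyl oxygen. C7 bears one hydrogen and, outside the ring, the imine carbon C1. C1 bears one hydrogen and is joined by a double bond to N9, which bears one hydrogen of its own. The unlabelled carbon, with its methyl and amino groups, and the ring nitrogen keep all their bonds, and no hydrogen changes its place between the two drawn structures.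

N9-C2 forms, joining the side-chain nitrogen to the carbonyl carbon. C2-C7 breaks, and this opens the four-membered ring of the reactant. C7-C1 rises to a double bond, and N9-C1 drops to a single bond. At the saddle point the reacting atoms C2, C7, C1 and N9 form a ring of four atoms.

The product `CC1(N)[CH:7]=[CH:1][NH:9][C:2](=O)N1` has a six-membered ring. In it, C2 bears the carbonyl oxygen and two nitrogens, N9 and the former lactam nitrogen, and the double bond between C7 and C1 lies within the ring.

Both barriers are electronic energies in the gas phase, counted from the minimum at the reactant end of the path, on geometries from B3LYP-D3(BJ)/def2-SVP. 47.7 kcal/mol at B3LYP/def2-SVP, 47.1 kcal/mol at B3LYP-D3(BJ)/def2-SVP: this step's barrier moves by -0.6 kcal/mol between the two. That move has a median of -0.1 kcal/mol in its class (282 steps computed alike) and runs from -0.8 kcal/mol to +0.5 kcal/mol in eight of ten: this step lies inside that span. A small median move, -0.1 kcal/mol: what counts on a next step of this class computed alike is the allowance, 0.7 kcal/mol around the barrier at B3LYP/def2-SVP with the median added: it held in eight of ten or more of these steps. This step's own sum, 47.6 kcal/mol, misses its barrier at B3LYP-D3(BJ)/def2-SVP by 0.5 kcal/mol: within the allowance; with nothing added the two barriers lie 0.6 kcal/mol apart; this step is itself among the 282 steps counted.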